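In `FC(F)(F)[C:7]([CH:9]=[CH2:2])=[CH2:4].N#C[C:1]#[CH:8]>>N#C[C:1]1=[CH:8][CH2:2][CH:9]=[C:7](C(F)(F)F)[CH2:4]1`, the trifluoromethyl group stands on C7, an inner carbon of the diene, and C7 is bonded to the methylene end C4. The other inner carbon, C9, carries a hydrogen and is bonded to the methylene end C2. On the alkyne, the cyano group stands on C1, and C8 carries a hydrogen. The labels pair the ends of the two molecules: C2 bonds to C8 and C4 bonds to C1, so the carbon with the cyano group meets the methylene end beside the carbon with the trifluoromethyl group. The step drawn here, read from left to right, is a Diels-Alder reaction with an alkyne as the dienophile. Two bonds form, C2-C8 and C4-C1, and a ring of six carbons closes in the product. C9-C7 rises to a double bond, while C2-C9 and C7-C4 each drop to a single bond. C8-C1 goes from the triple bond of the alkyne to the double bond of the product. At the saddle point, the reacting atoms form a ring of six atoms. The saddle point and the minima on both sides were optimised at B3LYP-D3(BJ)/def2-SVP, and every other level used for this step is a single point on those geometries. How high is the barrier at the level of the optimisation? What does each single point give for this saddle point, and what reaction energy belongs to each level?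

Unless something else is named, an energy here is an electronic energy at B3LYP-D3(BJ)/def2-SVP in the gas phase and a barrier is counted from the separated molecules. For the saddle point, the calculation finds a 13.2 kcal/mol barrier in electronic energy above the separated molecules at B3LYP-D3(BJ)/def2-SVP in the gas phase. The next single point yields a 15.1 kcal/mol barrier in electronic energy above the separated molecules at B3LYP-D3(BJ)/def2-TZVP//B3LYP-D3(BJ)/def2-SVP in the gas phase. The remaining single point, with another functional and another basis set, yields a 17.8 kcal/mol barrier in electronic energy above the separated molecules at M06-2X/6-311+G(d,p)//B3LYP-D3(BJ)/def2-SVP in the gas phase.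

Now the reaction energies, from the two separate reactants to the ring product. The level of the optimisation has a reaction energy of -70.7 kcal/mol in electronic energy between the separate, relaxed molecules of the two sides at B3LYP-D3(BJ)/def2-SVP in the gas phase. The next single point brings a reaction energy of -64.2 kcal/mol in electronic energy between the separate, relaxed molecules of the two sides at B3LYP-D3(BJ)/def2-TZVP//B3LYP-D3(BJ)/def2-SVP in the gas phase. The remaining single point brings a reaction energy of -68.3 kcal/mol in electronic energy between the separate, relaxed molecules of the two sides at M06-2X/6-311+G(d,p)//B3LYP-D3(BJ)/def2-SVP in the gas phase.

How large is the shift of the barrier at each single point, set against the level of the optimisation? For the basis set change, going from B3LYP-D3(BJ)/def2-SVP to B3LYP-D3(BJ)/def2-TZVP//B3LYP-D3(BJ)/def2-SVP, in electronic energy in the gas phase, raises the barrier, counted from the separated molecules, by 1.9 kcal/mol. For the remaining single point, going from B3LYP-D3(BJ)/def2-SVP to M06-2X/6-311+G(d,p)//B3LYP-D3(BJ)/def2-SVP, in electronic energy in the gas phase, raises the barrier, counted from the separated molecules, by 4.6 kcal/mol.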